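Given the step `COC(=O)C[C:4]1=[CH:7][C@H:1](C)[S:3](=O)(=O)[CH2:2]1>>COC(=O)C[C:4](/[CH:7]=[CH:1]\C)=[CH2:2].O=[S:3]=O`, how high is its barrier, and how far does that number differ from one level of theory to another on the same optimised structures?

The reactant is a five-membered ring of one sulfur and four carbons. S3 carries two oxygens, each doubly bonded, and sits between C1 and C2. C1 bears a methyl group and a hydrogen and is a stereocentre. C2 is a ring methylene. C7, a ring carbon with one hydrogen, stands next to C1 and is doubly bonded to C4. C4 carries the side chain, a methylene joined to a methyl ester group.

Reading across the arrow, S3 leaves with both its oxygens, so C1-S3 and C2-S3 break and the ring opens. The four carbons remain as an open chain: C1-C7 rises to a double bond, C4-C2 rises to a double bond, and C7-C4 drops to a single bond. The methyl group stays on C1 and the side chain stays on C4.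

The step drawn here, read from left to right, is a cheletropic loss of sulfur dioxide from a 3-sulfolene to a diene.

What remains open can be put as questions. How high is the saddle point above the ring? What energy separates the two sides? How far do these two numbers differ when the level changes and the structures stay?

The saddle point and the minima on both sides were optimised at B3LYP-D3(BJ)/def2-SVP in the gas phase, and each further level here is a single point on those structures. What follows is electronic energy at B3LYP-D3(BJ)/def2-SVP in the gas phase wherever nothing else is named, with each barrier counted from the reactant at its lowest located minimum.

The step from the ring has a 21.5 kcal/mol barrier in electronic energy above the reactant at its lowest located minimum at B3LYP-D3(BJ)/def2-SVP in the gas phase. Between ring and products the calculation finds a reaction energy of 13.3 kcal/mol in electronic energy between the separate, relaxed molecules of the two sides at B3LYP-D3(BJ)/def2-SVP in the gas phase.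

A first set of single points on those structures gives the step a 31.9 kcal/mol barrier in electronic energy above the reactant at its lowest located minimum at ωB97X-D/def2-SVP//B3LYP-D3(BJ)/def2-SVP in the gas phase. Going from B3LYP-D3(BJ)/def2-SVP to ωB97X-D/def2-SVP//B3LYP-D3(BJ)/def2-SVP, in electronic energy in the gas phase, raises the barrier, counted from the reactant at its lowest located minimum, by 10.4 kcal/mol. The two sides are separated by a reaction energy of 17.7 kcal/mol in electronic energy between the separate, relaxed molecules of the two sides at ωB97X-D/def2-SVP//B3LYP-D3(BJ)/def2-SVP in the gas phase.

A second set of single points on the same structures gives the step a 36.7 kcal/mol barrier in electronic energy above the reactant at its lowest located minimum at PBE0-D3(BJ)/def2-TZVP//B3LYP-D3(BJ)/def2-SVP in the gas phase. Going from B3LYP-D3(BJ)/def2-SVP to PBE0-D3(BJ)/def2-TZVP//B3LYP-D3(BJ)/def2-SVP, in electronic energy in the gas phase, raises the barrier, counted from the reactant at its lowest located minimum, by 15.2 kcal/mol. Ring and products are then separated by a reaction energy of 30.1 kcal/mol in electronic energy between the separate, relaxed molecules of the two sides at PBE0-D3(BJ)/def2-TZVP//B3LYP-D3(BJ)/def2-SVP in the gas phase. Outside that comparison, ωB97M-V/def2-TZVP, which benchmarks usually find more accurate, gives this step a barrier of 37.8 kcal/mol and a reaction energy of +23.0 kcal/mol on the same geometries.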